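Question: how high is the barrier for the ring closure between `CC[C:5](C)=[N+:1]=[N-:7]` and `[CH:2]#[C:9]OCC`, and what does that figure depend on?

Start from the drawn structures. C5 of the diazo compound carries a methyl and an ethyl group and is joined to N1, which is joined to the terminal N7. In the alkyne, C9 bears the ethoxy group and C2 bears only a hydrogen. The C5-C2 bond forms and the N7-C9 bond forms, so a five-membered ring closes and gives `CCOC1=C[C@@](C)(CC)N=N1`.

The forecaster reasoned that C5 is the nucleophilic end of the dipole and that its two alkyl groups would sharpen this. It thought that the ethoxy group pushes density toward C2 and that the electronic pairing of the partners should therefore be imperfect. The alkyl groups on C5 were expected to add to the cost of the carbon-carbon bond. For the reaction energy, the forecaster argued that trading pi bonds for two sigma bonds should release energy, tempered by the small ring with its quaternary carbon beside the azo unit.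

A convention comes before any energy: unless something else is named, an energy here is an electronic energy at ωB97M-V/def2-TZVP on geometries from B3LYP-D3(BJ)/def2-SVP in the gas phase, and a barrier is counted from the separated molecules. For the climb to the saddle point the calculation gives a barrier of 11.9 kcal/mol in electronic energy above the separated molecules at ωB97M-V/def2-TZVP//B3LYP-D3(BJ)/def2-SVP in the gas phase. The blind forecast of 15.0 kcal/mol for the barrier in electronic energy above the separated molecules at ωB97M-V/def2-TZVP//B3LYP-D3(BJ)/def2-SVP in the gas phase lies 3.1 kcal/mol over the calculated value. On the other side of the saddle point, the blind forecast of -42.0 kcal/mol for the reaction energy in electronic energy between the separate, relaxed molecules of the two sides at ωB97M-V/def2-TZVP//B3LYP-D3(BJ)/def2-SVP in the gas phase lies 27.2 kcal/mol over the calculated value.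

Now the starting point of the count. The two partners can also form a complex, and from there the same saddle point stands at a barrier of 16.4 kcal/mol in electronic energy above the complex of the two partners at ωB97M-V/def2-TZVP//B3LYP-D3(BJ)/def2-SVP in the gas phase. At the level of the geometries, counted from the complex of the two partners the barrier in electronic energy at B3LYP-D3(BJ)/def2-SVP in the gas phase is 6.3 kcal/mol higher than counted from the separated molecules. The depth of the complex is no sharp number here: in a double-zeta basis close partners borrow each other's basis functions, and that lowers both the complex and the transition state by a few kcal/mol against the separated molecules.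

Finally the level of theory. With the structures kept fixed, on the geometries optimised at B3LYP-D3(BJ)/def2-SVP, the saddle point's and those of the minima on both sides, the barrier in electronic energy above the separated molecules in the gas phase comes to 8.4 kcal/mol at B3LYP-D3(BJ)/def2-SVP, 10.3 kcal/mol at M06-2X/6-31G(d), 13.5 kcal/mol at M06-2X/def2-TZVP, 8.1 kcal/mol at PBE0-D3(BJ)/def2-SVP and 11.9 kcal/mol at ωB97M-V/def2-TZVP. Against the geometry's own level the shifts are as follows: set against B3LYP-D3(BJ)/def2-SVP, M06-2X/6-31G(d)//B3LYP-D3(BJ)/def2-SVP raises the barrier, counted from the separated molecules, by 1.9 kcal/mol, both in electronic energy in the gas phase. Set against B3LYP-D3(BJ)/def2-SVP, M06-2X/def2-TZVP//B3LYP-D3(BJ)/def2-SVP raises the barrier, counted from the separated molecules, by 5.2 kcal/mol, both in electronic energy in the gas phase. Set against B3LYP-D3(BJ)/def2-SVP, PBE0-D3(BJ)/def2-SVP//B3LYP-D3(BJ)/def2-SVP moves the barrier, counted from the separated molecules, by 0.3 kcal/mol, which counts as about the same, both in electronic energy in the gas phase.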